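Start with what is attached where in `CO[CH2:2][C@@H:6](C)[CH:3]=O`. C2 is a methylene carbon that carries the methoxy oxygen, and H2 is one of its hydrogens. C6 is the neighbouring stereocentre, bearing a methyl group and the aldehyde carbon C3. C3 has its carbonyl oxygen and its own hydrogen. The products are the enol ether `CO/[CH:2]=[CH:6]\C` and formaldehyde, `O=[CH2:3]`.

Comparing the two sides of `CO[CH2:2][C@@H:6](C)[CH:3]=O>>CO/[CH:2]=[CH:6]\C.O=[CH2:3]` gives the list of changes. C2-H2 breaks. C6-C3 breaks. C3-H2 forms, which gives the departing carbonyl carbon its second hydrogen. C2-C6 rises to a double bond. The reacting atoms C2, H2, C3 and C6 form a ring of four atoms at the transition state.

That leaves several things open. Does the hydrogen leave C2 while it arrives at C3, or is there a gap between the two events? Where does the carbon-carbon cleavage come in relation to the hydrogen shift? Where on the path does the transition state lie, and how high is it?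

Two conventions come before any values. For the bonds, by bond order is meant the Wiberg bond order in the IAO basis, by charge the IAO charge. For the energies, the level is B3LYP-D3(BJ)/def2-SVP in the gas phase and the energies are given in electronic energy, unless something else is named; a barrier is counted from the minimum at the reactant end of the path.

Now walk along the path from the reactant end. The thing to watch on the way up is H2, which sits between its old partner C2 and its new partner C3, with the bond from C6 to the aldehyde carbon as the third item to check. In the calculation, 26% into the stretch of the path in which the bonds change, the electronic energy at B3LYP-D3(BJ)/def2-SVP in the gas phase stands at 59.6 kcal/mol above the minimum at the reactant end of the path; C3-H2 is 1.44 Å long (bond order 0.34), C2-H2 is 1.47 Å long (0.51), C6-C3 is 1.63 Å long (0.84).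

How do the two bonds to hydrogen relate over the whole course? The computed bond orders say that along the path C2-H2 and C3-H2 change together. The hydrogen has a crossing point for each bond: C2-H2 reaches half of its change at 28% of the stretch of the path in which the bonds change, and C3-H2 reaches half of its change at 31% of that stretch.

Next comes the carbon-carbon bond. On its timing, along the path C6-C3 lags behind C2-H2, and C6-C3 reaches half of its change at 57% of the stretch of the path in which the bonds change.

Where is the top? According to the optimised saddle point, the transition state lies at 39% of that stretch. At that place, C2-H2 is further along than C6-C3 at the transition state. As for the overall form of the profile, the path has a single stage.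

How high is the top? The path itself shows a barrier in electronic energy above the minimum at the reactant end of the path at B3LYP-D3(BJ)/def2-SVP in the gas phase that comes to 68.2 kcal/mol. A single-point energy on the same geometries yields a barrier in electronic energy above the minimum at the reactant end of the path at ωB97M-V/def2-TZVP//B3LYP-D3(BJ)/def2-SVP in the gas phase that comes to 70.5 kcal/mol.

What remains is the product end. There the thing to look at is how the formaldehyde fragment stands with respect to C6, and what is left between H2 and C2. Close to the end of the bond changes, 97% into the stretch of the path in which the bonds change, the electronic energy at B3LYP-D3(BJ)/def2-SVP in the gas phase stands at 38.0 kcal/mol above the minimum at the reactant end of the path; C3-H2 is 1.12 Å long (bond order 0.90), C2-H2 is 2.32 Å long (0.00), C6-C3 is 2.25 Å long (0.16).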